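On seeing the structures, the forecaster thought of a cyclic transfer in which two hydrogen atoms are handed to each other across a four-carbon chain. The reactant `C[CH:8](C)/[C:2](N)=[C:1](\O)[CH3:3]` carries an isopropyl carbon C8 with the hydrogen H8, an amino group on C2, a hydroxyl group on C1 and a methyl carbon C3 with the hydrogen H3. The products are `C[C:8](C)=[C:2](N)[C:1](O)=[CH2:3]` and `[H][H]`. Reading the two sides against each other, C8-H8 breaks, C3-H3 breaks and H8-H3 forms. In the drawn structures C8-C2 rises to a double bond, C2-C1 drops to a single bond and C3-C1 rises to a double bond. The reacting atoms C8, C2, C1, C3, H3 and H8 make up a ring of six atoms at the transition state.

The forecaster reasoned that such a loss of dihydrogen would be costly, because two strong bonds from carbon to hydrogen should be given up while the new bond between the hydrogens would be only partly made at the saddle point. It reasoned that the amino and hydroxyl groups would already conjugate with the alkene of the reactant, so that the diene should bring only a limited further gain. The forecaster concluded that the reaction should cost energy overall and that the transition state would therefore lie toward the product side. The forecaster judged the tertiary bond at C8 to be weaker and more polarizable than the primary bond at C3. It reasoned that C8 would end as an alkene carbon supported by two methyl groups, so the bond from C8 to its hydrogen was expected to be stretched somewhat more than the one at C3. Both bonds were expected to be clearly elongated at the saddle point.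

The geometry comes first. At the start of the path the optimised structure has a C8-H8 distance of 1.11 Å at the reactant end of the path and a C3-H3 distance of 1.10 Å. The saddle point, which carries a single imaginary frequency of 1536i cm-1, shows a C8-H8 distance of 1.52 Å at the transition state. The forecast of 1.56 Å for C8-H8 came out 0.04 Å too long, which counts as a hit. The methyl end of the ring has a C3-H3 distance of 1.51 Å. On the methyl hydrogen's bond, the forecast of 1.50 Å for C3-H3 came out 0.01 Å too short, which counts as a hit. Between the two hydrogens the calculation finds an H8-H3 distance of 1.08 Å, to be set beside an H8-H3 distance of 0.76 Å at the product end of the path. As for the motion across the saddle point, of the stretching of the three forming and breaking bonds in the imaginary mode, H8-H3 makes up 56%.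

The next question is how high the saddle point lies. For the energies, what follows is electronic energy at ωB97M-V/def2-TZVP on geometries from B3LYP-D3(BJ)/def2-SVP in the gas phase wherever nothing else is named, with each barrier counted from the minimum at the reactant end of the path. The geometry level itself yields a barrier of 75.5 kcal/mol in electronic energy above the minimum at the reactant end of the path at B3LYP-D3(BJ)/def2-SVP in the gas phase. A second functional on the same geometries yields a barrier of 84.1 kcal/mol in electronic energy above the minimum at the reactant end of the path at M06-2X/def2-TZVP//B3LYP-D3(BJ)/def2-SVP in the gas phase. The reference value is a barrier of 83.7 kcal/mol in electronic energy above the minimum at the reactant end of the path at ωB97M-V/def2-TZVP//B3LYP-D3(BJ)/def2-SVP in the gas phase. The blind forecast of 77.0 kcal/mol for the barrier in electronic energy above the minimum at the reactant end of the path at ωB97M-V/def2-TZVP//B3LYP-D3(BJ)/def2-SVP in the gas phase came out 6.7 kcal/mol too low.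

What remains is how far the ring has reorganised at the saddle point. For this, the charges are IAO charges and the bond orders are of Wiberg's kind, in the IAO basis, at B3LYP-D3(BJ)/def2-SVP. In the two breaking bonds, the bond order of C8-H8 at the transition state, 0.43, and that of C3-H3, 0.46, are about the same. The new bond shows a bond order of 0.43 for H8-H3 at the transition state. The carbon chain has a bond order of 1.30 for C8-C2, a bond order of 1.29 for C2-C1 and a bond order of 1.36 for C3-C1. Expressed as progress, C8-H8 has made 54% of its change in bond order, and C3-H3 has made 52% of its change in bond order. For the hydrogen pair, H8-H3 has made 43% of its change in bond order. Over the whole set, the three forming and breaking bonds have made 50% of their change in bond order on average. Regarding the course of the path, the path runs in one stage, and along the path C8-H8 and C3-H3 change together. Concerning the place of the saddle point on that path, the blind forecast that the transition state would be late does not hold: the saddle point is central.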